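Can you take me through this step from its drawing, and then tell me how its barrier differs between two kinds of calculation?

Begin with the groups on the reacting atoms, as the drawing has them: `CN(C)[C:1](=O)[CH-:2][N+:4](C)(C)[CH2:3][CH:7]=[CH2:8]>>CN(C)[C:1](=O)[C@H:2]([CH2:8][CH:7]=[CH2:3])[N:4](C)C`. On the left, C2 bears one hydrogen and a formal negative charge, and it has two heavy neighbours: C1, the carbonyl carbon of a dimethylamide group, and N4. N4 bears a formal positive charge and carries two methyl groups besides C2 and C3. C3 is the methylene end of an allyl group, joined through C7 to C8, and the carbon-carbon double bond of that group lies between C7 and C8. C8 is the terminal methylene carbon, with nothing on it but two hydrogens.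

The step drawn here, read from left to right, is a [2,3]-sigmatropic rearrangement of an allylic sulfonium or ammonium ylide.

Now read along the chain from C2 through N4, C3 and C7 to C8. The two ends of that chain, C2 and C8, are the atoms that join: C8-C2 forms as a new carbon-carbon bond. In the same step C3-N4 breaks, and the allyl group leaves nitrogen. C8-C7 drops to a single bond, and C7-C3 rises to a double bond.

The product is `[CH2:3]=[CH:7][CH2:8][C@@H:2]([C:1](=O)N(C)C)[N:4](C)C`, and it carries no formal charges. New in it are the C8-C2 bond and a double bond that ends in C3 as the methylene terminus. C2 now bears its hydrogen, the dimethylamide group, the dimethylamino group through N4, and the allyl group through C8, and it is drawn as a stereocentre.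

Both barriers are electronic energies in the gas phase, counted from the reactant at its lowest located minimum, on geometries from B3LYP-D3(BJ)/def2-SVP.

Between M06-2X/def2-TZVP and ωB97M-V/def2-TZVP this step's barrier moves by +1.2 kcal/mol: from 12.2 kcal/mol to 13.4 kcal/mol.

That move has a median of +1.0 kcal/mol in its class (31 steps computed alike) and runs from +0.5 kcal/mol to +1.5 kcal/mol in eight of ten: this step lies inside that span.

A next step of this class computed alike: its barrier at M06-2X/def2-TZVP plus the class's median, give or take 0.5 kcal/mol, is what to expect at ωB97M-V/def2-TZVP: it held in eight of ten or more of these steps.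

This step's own sum, 13.2 kcal/mol, misses its barrier at ωB97M-V/def2-TZVP by 0.2 kcal/mol: within the allowance; taken as it is, the barrier at M06-2X/def2-TZVP misses that at ωB97M-V/def2-TZVP by 1.2 kcal/mol; this step is itself among the 31 steps counted.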